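Take the ring of five atoms in which the bonds change, and ask where those atoms come from: `C1CC[CH:5]=[N+:9]([O-:2])C1.CS[C:8]#[C:4]C>>CS[C:8]1=[C:4](C)[C@H:5]2CCCC[N:9]2[O:2]1`. C5, N9 and O2 belong to `[O-:2][N+:9]1=[CH:5]CCCC1`; C4 and C8 belong to `C[C:4]#[C:8]SC`. C8 carries the sulfur and C4 carries the methyl group. C5-C4 forms, and O2-C8 forms. C5-N9 drops to a single bond. C4-C8 drops to a double bond. The step drawn here, read from left to right, is a 1,3-dipolar cycloaddition of a nitrone to an alkyne.

How high is the barrier of this step? A sceptic wants more than one figure in reply. From which zero is it counted, by which level, and in which medium? Each of these needs a name. The terms come now. The level is ωB97M-V/def2-TZVP//B3LYP-D3(BJ)/def2-SVP in the gas phase, the energies are given in electronic energy and a barrier is counted from the separated molecules, unless something else is named. On those terms, how high does the saddle point stand? The calculation finds a barrier that comes to 11.3 kcal/mol above the separated molecules, in electronic energy at ωB97M-V/def2-TZVP//B3LYP-D3(BJ)/def2-SVP in the gas phase.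

Is the pair of separated molecules the one possible zero? The two partners also form a complex, and a count can start there. The same saddle point then has a barrier that comes to 19.3 kcal/mol above the complex of the two partners, in electronic energy at ωB97M-V/def2-TZVP//B3LYP-D3(BJ)/def2-SVP in the gas phase. How far apart do the two zeros lie at the level of the geometries themselves? Counted from the complex of the two partners the barrier in electronic energy at B3LYP-D3(BJ)/def2-SVP in the gas phase is 11.4 kcal/mol higher than counted from the separated molecules. The depth of the complex is no sharp number here: in a double-zeta basis close partners borrow each other's basis functions, and that lowers both the complex and the transition state by a few kcal/mol against the separated molecules.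

What happens when the structures stay fixed and the method changes? On the geometries optimised at B3LYP-D3(BJ)/def2-SVP, the saddle point's and those of the minima on both sides, the barrier in electronic energy above the separated molecules in the gas phase comes to 5.6 kcal/mol at B3LYP-D3(BJ)/def2-SVP, 4.8 kcal/mol at PBE0-D3(BJ)/def2-SVP, 9.5 kcal/mol at PBE0-D3(BJ)/def2-TZVP, 8.8 kcal/mol at ωB97X-D/def2-SVP and 11.3 kcal/mol at ωB97M-V/def2-TZVP. Each of these needs checking against the level of the geometries. To begin with, set against B3LYP-D3(BJ)/def2-SVP, PBE0-D3(BJ)/def2-SVP//B3LYP-D3(BJ)/def2-SVP moves the barrier, counted from the separated molecules, by 0.8 kcal/mol: the two values count as about the same; both barriers are in electronic energy in the gas phase. Then, set against B3LYP-D3(BJ)/def2-SVP, PBE0-D3(BJ)/def2-TZVP//B3LYP-D3(BJ)/def2-SVP raises the barrier, counted from the separated molecules, by 3.9 kcal/mol; both barriers are in electronic energy in the gas phase. Last among the levels, set against B3LYP-D3(BJ)/def2-SVP, ωB97X-D/def2-SVP//B3LYP-D3(BJ)/def2-SVP raises the barrier, counted from the separated molecules, by 3.2 kcal/mol; both barriers are in electronic energy in the gas phase.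

What does a surrounding medium do to the count? At B3LYP-D3(BJ)/def2-SVP, in electronic energy, a conductor-like polarizable continuum model of toluene in place of the gas phase raises the barrier, counted from the separated molecules, by 2.4 kcal/mol, and at B3LYP-D3(BJ)/def2-SVP, in electronic energy, the SMD (solvation model based on density) continuum model of toluene in place of the gas phase raises the barrier, counted from the separated molecules, by 2.8 kcal/mol. A second medium gets the same test: at B3LYP-D3(BJ)/def2-SVP, in electronic energy, a conductor-like polarizable continuum model of acetonitrile in place of the gas phase raises the barrier, counted from the separated molecules, by 4.3 kcal/mol, and at B3LYP-D3(BJ)/def2-SVP, in electronic energy, the SMD (solvation model based on density) continuum model of acetonitrile in place of the gas phase raises the barrier, counted from the separated molecules, by 3.9 kcal/mol.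

Where does the step lead? The step shows a reaction energy of -35.6 kcal/mol between the minima at the two ends of the path, in electronic energy at B3LYP-D3(BJ)/def2-SVP in the gas phase. It also has a reaction energy of -40.7 kcal/mol between the minima at the two ends of the path, in electronic energy at ωB97M-V/def2-TZVP//B3LYP-D3(BJ)/def2-SVP in the gas phase.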